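The bond to make in `O=C/[CH:9]=[CH:6]/[CH2:2][N:3]=[N+:4]=[N-:5]>>O=C[C@H:9]([N:5]=[N+:4]=[N-:3])[CH:6]=[CH2:2]` is N5-C9, and the bond to break is N3-C2. The step drawn here, read from left to right, is a [3,3]-sigmatropic shift of an allylic azide (Winstein rearrangement). In the reactant, the azide group sits on the methylene carbon C2 through N3, and C2 is joined to C6. C6 and C9 share a double bond, drawn trans, and C9 carries the aldehyde group and one hydrogen. The outer end of the azide, N5, is bonded only to N4 there. C2-C6 rises to a double bond and C6-C9 drops to a single bond. In the product the azide group hangs on C9 through N5, and N3 is its free end. C9 holds four different groups, namely hydrogen, the aldehyde group, the azide group and the vinyl group of C6 and C2, and it is drawn as a stereocentre of one handedness. Barriers are heights above the reactant at its lowest located minimum; nothing was optimised in a solvent model: the gas-phase geometries are kept, and the energy in such a model is computed on them as they are; every barrier here is an electronic energy at B3LYP-D3(BJ)/def2-SVP. In the gas phase this step's barrier is 28.0 kcal/mol; in a conductor-like polarizable continuum model of toluene it is 28.3 kcal/mol, a shift of +0.3 kcal/mol with the change of medium. In the class as counted, 140 steps, a median shift of -0.9 kcal/mol is found, and a span of -1.4 kcal/mol to -0.4 kcal/mol for eight of ten; this step belongs to those counted and lies above that span. With a further step of the class in view, its barrier in the gas phase less 0.9 kcal/mol stands for the one in the conductor-like model of toluene; the margin that goes with the estimate is 0.5 kcal/mol, the span's greatest distance from the median; that margin is on the change of medium alone; the margin of this class is larger than half of its median shift (0.5 kcal/mol against 0.9 kcal/mol): in eight of ten counted steps the barrier shifts the same way, by -1.4 kcal/mol at one end and -0.4 kcal/mol at the other. With this step's own numbers the rule reads 28.0 kcal/mol less 0.9 kcal/mol, or 27.1 kcal/mol; in the conductor-like model of toluene the calculation finds 28.3 kcal/mol; the two lie 1.2 kcal/mol apart, outside the margin; without the 0.9 kcal/mol of the rule the gap is 0.3 kcal/mol, the smaller of the two: here the 0.9 kcal/mol takes the estimate further off.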